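`C(/C(Oc1ccc2c(c1)o[c:10]([CH3:6])[c:9]([c:7]2=[O:3])-[c:4]1[c:5]([F:1])ccc[c:2]1[Cl:8])=O)=C\c1csc(C)n1`

I start with the bond C4-C9, the one that turns. Here is the molecule: `C(/C(Oc1ccc2c(c1)o[c:10]([CH3:6])[c:9]([c:7]2=[O:3])-[c:4]1[c:5]([F:1])ccc[c:2]1[Cl:8])=O)=C\c1csc(C)n1` That bond joins a benzene ring to the benzopyranone ring. The motion is a biaryl-type turn through the plane. Of the four atoms beside the axis, C5 bears a fluorine, C2 bears a chlorine, C10 bears a methyl group and C7 bears a carbonyl oxygen. In the flat form C5 lines up with C7, and C2 with C10. The ester arm with its thiazole ring sits out on the far edge of the fused ring system, and I leave it alone. A neural network potential named OrbMol v2 yielded both energies and geometries.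

The forecaster saw an axis with a group on every position beside it, and judged that the two rings could not conjugate at any affordable strain. For the start, the forecaster pictured the aryl ring standing almost perpendicular to the heterocycle, tilted a little from exact perpendicularity as the two sides were unequal. In the flat form, the large chlorine Cl8 was pressed against the methyl on C10, and the forecaster took that contact as the dominant clash. Fluorine F1 faced the carbonyl side at C7, where lone-pair repulsion with O3 added an electrostatic penalty, though fluorine was small and O3 pointed partly away. The forecaster allowed for relief through splayed exocyclic angles, a bent and stretched C4-C9 bond and puckered rings, and placed the barrier below a naive contact estimate. It still had to stay substantial, in the range of slowly interconverting atropisomers.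

How far does the ring turn? The twist about C4-C9 reads 9° in the transition structure, against about 70° in the first minimum and about 70° in the second minimum. For the twist at the start the guess was 84°, about 14° too wide. The torsion C5-C4-C9-C10 is -179° at the transition state. Next I check the two contacts the forecast worried about. Where C5 passes C7, F1···O3 closes to 2.47 Å in the transition state. At the saddle point, where C2 meets C10, Cl8···H6 is down to 2.54 Å. Did the frame give way, as the forecast allowed? C4-C9 is 1.48 Å in the first minimum, 1.49 Å in the transition state and 1.48 Å in the second minimum. The angle C2-C4-C9 passes from 124° through 130° in the transition state to 124°. The potential imitates ωB97M-V in def2-TZVPD. Now comes the number I care about. Counting starts at the first minimum, in gas-phase electronic energy. The calculation lands on a 34.3 kcal/mol barrier. The barrier rests on one initial conformer. The forecast of 23.0 kcal/mol for the barrier came out 11.3 kcal/mol too low. The end minus the start comes to 0.2 kcal/mol, and the two count as level. I keep one last thing in mind. The passage with C5 facing C10 was not computed.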